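`CC/[CH:8]=[N+:6](/C)[O-:9].N#C[C:3](C#N)=[CH2:2]`

Which bonds have to be made and broken, C8-C2 and O9-C3 among them, in `CC/[CH:8]=[N+:6](/C)[O-:9].N#C[C:3](C#N)=[CH2:2]>>CC[C@H:8]1[N:6](C)[O:9][C:3](C#N)(C#N)[CH2:2]1`?

The step drawn here, read from left to right, is a 1,3-dipolar cycloaddition of a nitrone to an alkene.

Two bonds form, and each links one partner to the other. C8-C2 joins the ethyl-bearing end of the nitrone to the methylene end of the alkene, and O9-C3 joins the oxygen of the nitrone to the other alkene carbon. No bond breaks outright. C8-N6 drops to a single bond, and C2-C3 drops to a single bond as well.

Now take the two molecules in turn. The nitrone is `CC/[CH:8]=[N+:6](/C)[O-:9]`. Its C8 carries an ethyl group and one hydrogen and is double-bonded to N6. N6 carries a methyl group and a formal positive charge, and its other neighbour, O9, carries a formal negative charge. C8 and O9 are the two ends of the chain C8, N6, O9, and these ends take up the new bonds. The alkene is `N#C[C:3](C#N)=[CH2:2]`. Its C2 is a methylene end with two hydrogens, and its C3 carries two cyano groups. Those cyano groups, the ethyl group and the methyl group all stay where they are drawn.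

At the saddle point the reacting atoms C8, N6, O9, C3 and C2 form a ring of five atoms.

The product is `CC[C@@H:8]1[CH2:2][C:3](C#N)(C#N)[O:9][N:6]1C`. New in it is a saturated five-membered ring in which N6 and O9 are neighbours, and the formal charges are gone. C8 now bears the ethyl group, one hydrogen, N6 and C2, and it is drawn as a stereocentre. C3 bears O9, C2 and both cyano groups.

Counted from the complex of the two partners: electronic energies, gas phase, geometries from B3LYP-D3(BJ)/def2-SVP throughout. From the separated molecules this step's barrier at M06-2X/def2-TZVP reads 6.0 kcal/mol; they first bind to a complex 6.8 kcal/mol below them, and from that complex the barriers here are counted. This step's barrier reads 12.8 kcal/mol at M06-2X/def2-TZVP and 12.2 kcal/mol at ωB97M-V/def2-TZVP, a move by -0.6 kcal/mol. For that change the class's median is -0.7 kcal/mol over 386 steps computed alike; eight of ten lie between -1.1 kcal/mol and -0.1 kcal/mol; this step lies inside that span. A next step of this class computed alike: its barrier at M06-2X/def2-TZVP plus the class's median, give or take 0.6 kcal/mol, is what to expect at ωB97M-V/def2-TZVP: it held in eight of ten or more of these steps. For this step the sum is 12.1 kcal/mol and the barrier at ωB97M-V/def2-TZVP 12.2 kcal/mol: 0.1 kcal/mol apart, within the allowance; taken as it is, the barrier at M06-2X/def2-TZVP misses that at ωB97M-V/def2-TZVP by 0.6 kcal/mol; this step is one of the 386 steps counted.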